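Which bonds have to be made and broken in `C[N-:6][N+:7]#[C:1]C(F)(F)F.COC[C:5]#[C:2]C>>COC[c:5]1[n:6](C)[n:7][c:1](C(F)(F)F)[c:2]1C`, and how high is the barrier of this step?

Two bonds have to be made, C1-C2 and N6-C5, and none has to break outright. The step drawn here, read from left to right, is a 1,3-dipolar cycloaddition of a nitrile imine to an alkyne. Take the partners in turn. The first partner, `C[N-:6][N+:7]#[C:1]C(F)(F)F`, is a chain of three reacting atoms: N6, N7 and C1. N6 carries a methyl group and the formal negative charge, N7 carries the formal positive charge, and a triple bond joins N7 to C1, which bears a trifluoromethyl group. The second partner, `C[C:2]#[C:5]COC`, has its triple bond between C2 and C5; C2 bears a methyl group and C5 a methoxymethyl group. In `COC[c:5]1[c:2](C)[c:1](C(F)(F)F)[n:7][n:6]1C` the new bonds C1-C2 and N6-C5 close a five-membered ring of C1, C2, C5, N6 and N7, and the formal charges are gone. The carbon with the trifluoromethyl group now stands next to the carbon with the methyl group, and the carbon with the methoxymethyl group stands next to the nitrogen with the methyl group, while N7 bears no substituent.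

Both barriers are electronic energies in the gas phase, counted from the complex of the two partners, on geometries from B3LYP-D3(BJ)/def2-SVP. Between M06-2X/def2-TZVP and ωB97M-V/def2-TZVP this step's barrier moves by -1.0 kcal/mol: from 15.4 kcal/mol to 14.4 kcal/mol. The median move among 121 steps of its class computed alike is -1.3 kcal/mol; eight of ten of those steps lie between -1.9 kcal/mol and -0.9 kcal/mol: this step lies inside that span. On a next step computed alike the M06-2X/def2-TZVP barrier and the class's median together estimate the barrier that ωB97M-V/def2-TZVP would give, allowance 0.6 kcal/mol: of the steps counted, eight of ten or more bear that out. With nothing added this step's barriers at M06-2X/def2-TZVP and at ωB97M-V/def2-TZVP lie 1.0 kcal/mol apart; the median puts the sum at 14.1 kcal/mol, a distance of 0.3 kcal/mol: within the allowance. This step is one of the 121 steps counted.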